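`[CH3:8][OH:1].C1COC([CH:2]=[O:9])O1`

Both reactions start from methanol, `CO`, and an aldehyde, and the one varied group stands on the carbonyl carbon C2. In `O=CC1OCCO1` that carbon bears a 1,3-dioxolan-2-yl ring, and in `CCCC=O` it bears a propyl chain. Drawn for the 1,3-dioxolan-2-yl member, the reaction is `[CH3:8][OH:1].C1COC([CH:2]=[O:9])O1>>[CH2:8]=[O:1].C1COC([CH2:2][OH:9])O1`. The change therefore sits directly on a reacting atom. H8 passes from C8 to C2 and H1 passes from O1 to O9. H8-C2 and H1-O9 form, while H8-C8 and O1-H1 break. C8-O1 rises to a double bond and C2-O9 drops to a single bond.

From the structures the forecaster reasoned that the delivery of H8 to C2 would set the barrier. The propyl chain was thought to push electron density into the carbonyl and to reduce its appetite for hydride. The 1,3-dioxolan-2-yl ring was expected to pull electron density away from the carbonyl through the two oxygens on its ring carbon. The same pull should reduce the basicity of O9, but the forecaster judged the hydride part to count for more. The forecaster concluded that the 1,3-dioxolan-2-yl member would have the lower barrier, and it guessed a value for the gap.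

The level is ωB97M-V/def2-TZVP//B3LYP-D3(BJ)/def2-SVP in the gas phase and the energies are given in electronic energy, unless something else is named; a barrier is counted from the separated molecules. The blind forecast that the 1,3-dioxolan-2-yl member would have the lower barrier holds: the barrier in electronic energy above the separated molecules at ωB97M-V/def2-TZVP//B3LYP-D3(BJ)/def2-SVP in the gas phase for the propyl member, 31.4 kcal/mol, is higher than that for the 1,3-dioxolan-2-yl member, 28.2 kcal/mol. On the size of the gap, the blind forecast of 2.5 kcal/mol for the gap by which the 1,3-dioxolan-2-yl member would lie below the other, both barriers taken in electronic energy above the separated molecules at ωB97M-V/def2-TZVP//B3LYP-D3(BJ)/def2-SVP in the gas phase, came out 0.7 kcal/mol too small, which counts as a hit. As a single difference between the members, the barrier in electronic energy above the separated molecules at ωB97M-V/def2-TZVP//B3LYP-D3(BJ)/def2-SVP in the gas phase of the 1,3-dioxolan-2-yl member lies 3.2 kcal/mol below that of the propyl member.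

The transition states come next. Bond orders are Wiberg bond orders in the IAO basis and charges are IAO charges, at B3LYP-D3(BJ)/def2-SVP. One saddle point shows H8-C2 at 1.33 Å and H1-O9 at 1.20 Å and H8-C8 at 1.34 Å and O1-H1 at 1.19 Å at the transition state of the 1,3-dioxolan-2-yl member. The other shows H8-C2 at 1.35 Å and H1-O9 at 1.16 Å and H8-C8 at 1.34 Å and O1-H1 at 1.22 Å at the transition state of the propyl member. The two members are about the same in the H8-C2 distance, the H8-C8 distance, the charge on H8, the charge on C8, the charge on O1, the charge on H1 and the charge on O9, all at the transition state. At the forming bond to the carbonyl oxygen, H1-O9 at the transition state of the propyl member, 1.16 Å, is shorter than that bond at the transition state of the 1,3-dioxolan-2-yl member, 1.20 Å. The carbon that bears the varied group appears as C2 with a charge of 0.15 e at the transition state of the propyl member, beside C2 with a charge of 0.13 e at the transition state of the 1,3-dioxolan-2-yl member.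

On how evenly the four bonds change, at the transition state of the 1,3-dioxolan-2-yl member, H8-C2, H1-O9, H8-C8 and O1-H1 are about equally far along, and H8-C2, H1-O9, H8-C8 and O1-H1 are about equally far along at the transition state of the propyl member. Along the path, the transition state is central in both members.

On the product side, the reaction energy in electronic energy between the separate, relaxed molecules of the two sides at ωB97M-V/def2-TZVP//B3LYP-D3(BJ)/def2-SVP in the gas phase for the propyl member, 6.2 kcal/mol, is higher than that for the 1,3-dioxolan-2-yl member, -0.7 kcal/mol. For the barriers once more, the barrier in electronic energy above the separated molecules at B3LYP-D3(BJ)/def2-SVP in the gas phase for the propyl member, 23.1 kcal/mol, is higher than that for the 1,3-dioxolan-2-yl member, 19.2 kcal/mol.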